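`C/C(OC(C)C)=[C:1]1\[CH2:3][C:4](=O)[O:2]1>>CC(OC(C)C)=[C:1]=[CH2:3].O=[C:4]=[O:2]`

`COC(OC)/C(C)=[C:1]1/[CH2:3][C:4](=O)[O:2]1>>COC(OC)C(C)=[C:1]=[CH2:3].O=[C:4]=[O:2]`

The pair shown is made of two reactions of a single class: each time, from left to right as drawn, a loss of carbon dioxide from a 4-alkylidene beta-lactone to an allene.

The single change between the two structures lies on the exocyclic alkene carbon: the isopropoxy member carries an isopropoxy group there, bound through its oxygen, and the dimethoxymethyl member carries a dimethoxymethyl group, bound through its carbon. The left-hand side of each reaction is one molecule, a four-membered lactone with an exocyclic carbon-carbon double bond. Its ring runs from C1 through C3, C4 and O2 back to C1; C1 bears the exocyclic double bond, C3 is a methylene carbon and C4 is the carbonyl carbon. The right-hand side of each reaction is two molecules, an allene and carbon dioxide. For both members, C3-C4 and O2-C1 break. C3-C1 rises to a double bond, with C1 as the central allene carbon and C3 as the methylene end. C4-O2 rises to a double bond in carbon dioxide. On the left-hand side, the changed group stands on the exocyclic carbon, next to C1 and further off from C3, C4 and O2. On the right-hand side, it stands on the substituted allene carbon, again next to C1, and carbon dioxide holds no part of it.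

The four reaction energies are electronic energies, computed for the gas phase; at neither level is a structure relaxed again: reactants and products stand as optimised at B3LYP-D3(BJ)/def2-SVP; both reaction energies are defined alike: the difference between the separate, relaxed molecules of the two sides, with the left-hand side subtracted; a difference of 1.0 kcal/mol or less is too close to call; above that, the lower reaction energy is the more negative or less positive one.

The isopropoxy member's reaction energy at B3LYP-D3(BJ)/def2-SVP amounts to -0.1 kcal/mol, the dimethoxymethyl member's to 1.4 kcal/mol, so that the isopropoxy member lies 1.5 kcal/mol lower.

For the reaction energy at ωB97M-V/def2-TZVP the calculation returns -0.3 kcal/mol for the isopropoxy member and 1.6 kcal/mol for the dimethoxymethyl member, so that the isopropoxy member lies 1.9 kcal/mol lower.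

On paper, the dimethoxymethyl member's reaction forwards and the isopropoxy member's backwards add up to an exchange, whose energy is the dimethoxymethyl member's reaction energy less the isopropoxy member's.

The isopropoxy member's reaction energy shifts by -0.2 kcal/mol between B3LYP-D3(BJ)/def2-SVP and ωB97M-V/def2-TZVP; the dimethoxymethyl member's shifts by +0.2 kcal/mol; that takes the difference from +1.5 kcal/mol to +1.9 kcal/mol: a change of 0.4 kcal/mol.

Within the class (59 counted pairs from 50 reactions), by size, reaction energies shift by 0.3 kcal/mol in the median and differences change by 0.4 kcal/mol; eight in ten differences change by no more than 1.0 kcal/mol; for the 34 pairs that can be ranked at B3LYP-D3(BJ)/def2-SVP, the ranking at ωB97M-V/def2-TZVP is the same in 30, reversed in none and too close to call in 4; the pairs counted for the class include this pair.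

In the case of one more pair from this class, carry the difference at B3LYP-D3(BJ)/def2-SVP over unchanged; eight times out of ten the difference at ωB97M-V/def2-TZVP lies within 1.0 kcal/mol of that; of the 34 ranked pairs the ranking survives in 30; for a single reaction energy the median shift, 0.3 kcal/mol, is not above the 0.4 kcal/mol by which a difference changes; the accuracy of either level is not what these counts test.

In this pair the difference changes by 0.4 kcal/mol, within the rule's 1.0 kcal/mol; at B3LYP-D3(BJ)/def2-SVP as at ωB97M-V/def2-TZVP, the lower reaction energy belongs to the isopropoxy member.

How often such an estimate holds was counted on some computed cases of the class; for further cases it may hold less often.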